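A: The forecaster pictured a bridged transition state at first sight of the structures. Here they are: `C[C:7](=O)[C@:8]1(C)[CH:9]=[CH:2][C:5](c2ccccn2)=[CH:4]1>>C[C:7](=O)[C@H:9]1[C:8](C)=[CH:4][C:5](c2ccccn2)=[CH:2]1`.

B: What is drawn there?

A: On the left C7, the carbonyl carbon of the acetyl group, stands on C8, a ring carbon that also bears a methyl group. On the right C7 stands on the neighbouring ring carbon C9, and C8 keeps its methyl group. So C7-C8 breaks and C7-C9 forms. The pyridyl ring stays on C5 on both sides.

B: And the name of the step?

A: The step drawn here, read from left to right, is a [1,5]-sigmatropic shift of an acyl group around a cyclopentadiene ring.

B: Where did the forecaster put the acetyl group on its way across?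

A: The forecaster pictured C7 above the edge between C8 and C9. It reasoned that the carbonyl pi system would overlap with the ring fragment below. It expected that overlap to make an acyl group a far better migrator than a plain alkyl group.

B: What did that mean for the barrier?

A: The barrier should stay beneath what a methyl walk would require. It should also lie above what a hydrogen would need.

B: And the position of the transition state on the path?

A: The forecaster argued that a methyl group on an alkene carbon would give a somewhat more stable diene. It concluded that the transition state would be central.

B: The two distances?

A: Both bonds should be stretched at the transition state. The forecaster expected C7-C9 to be slightly longer than C7-C8.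

B: Then to the calculation. How high is the climb?

A: The level is ωB97M-V/def2-TZVP//B3LYP-D3(BJ)/def2-SVP in the gas phase and the energies are given in free energy (harmonic, 1 atm), unless something else is named; a barrier is counted from the reactant at its lowest located minimum. The climb comes out as a barrier of 29.0 kcal/mol in free energy (harmonic, 1 atm) above the reactant at its lowest located minimum at ωB97M-V/def2-TZVP//B3LYP-D3(BJ)/def2-SVP in the gas phase. The blind forecast of 22.0 kcal/mol for the barrier in free energy (harmonic, 1 atm) above the reactant at its lowest located minimum at ωB97M-V/def2-TZVP//B3LYP-D3(BJ)/def2-SVP in the gas phase came out 7.0 kcal/mol too low.

B: What happens to the bond that breaks?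

A: The reactant has a C7-C8 distance of 1.55 Å at the reactant end of the path, and the saddle point has a C7-C8 distance of 1.99 Å at the transition state. The forecast of 2.08 Å for C7-C8 came out 0.09 Å too long, which counts as a hit.

B: And the bond that forms?

A: The path ends with a C7-C9 distance of 1.54 Å at the product end of the path, and the saddle point has a C7-C9 distance of 1.98 Å at the transition state. The forecast of 2.22 Å for C7-C9 came out 0.24 Å too long.

B: Side by side?

A: C7-C9 at the transition state, 1.98 Å, and C7-C8, 1.99 Å, are about the same.

B: How do the bonds look in electronic terms?

A: By bond order is meant the Wiberg bond order in the IAO basis, by charge the IAO charge, at B3LYP-D3(BJ)/def2-SVP. The optimised saddle point has a C7-C9 bond order of 0.38 at the transition state and a C7-C8 bond order of 0.38.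

B: And inside the ring?

A: The same structure has a C8-C4 bond order of 1.35 and a C2-C5 bond order of 1.36. Next to these stand a C9-C2 bond order of 1.39 and a C5-C4 bond order of 1.38.

B: What do the charges on the carbons do?

A: The migrating carbon carries a charge of 0.39 e on C7 at the reactant end of the path and a charge of 0.39 e on C7 at the transition state. Its new partner carries a charge of -0.15 e on C9 at the reactant end of the path and a charge of -0.17 e on C9 at the transition state.

B: Last question: what is the shape of the path, and how far has each bond come at its top?

A: The path has a single stage. C7-C9 stands at 39% of its change in bond order at the transition state, and C7-C8 stands at 60% of its change in bond order. C7-C8 is further along than C7-C9 at the transition state. On average the two forming and breaking bonds stand at 49% of their change in bond order at the transition state. The calculation also puts the step at a synchronicity of 0.79 at the transition state. The blind forecast that the transition state would be central holds: the transition state is central.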